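`N=[C:2]=[CH2:6].C/C=[CH:8]/[NH2:9]`

C2-H8, C6-H9, H8-C8 and H9-N9 are the four bonds to make and break in this reaction: `N=[C:2]=[CH2:6].C/C=[CH:8]/[NH2:9]>>[H]/N=[CH:2]\[CH3:6].CC=[C:8]=[NH:9]`. What changes in this step is this: two carbon-hydrogen bonds form, a carbon-hydrogen bond breaks, a hydrogen-nitrogen bond breaks, a carbon-nitrogen single bond becomes a double bond and a carbon-carbon double bond becomes a single bond; the class of this step holds steps that start from two molecules, taken from a public data set and computed anew, that share one pattern of such changes with it. Membership goes by the changing bonds and by which of them share an atom, not by what else the molecules bear; the largest member has 10 non-hydrogen atoms. One molecule, `[CH2:6]=[C:2]=N`, is a ketenimine: C2 stands in the middle of a three-atom chain, double-bonded on one side to a nitrogen bearing one hydrogen and on the other to C6, a methylene end. The other molecule, `C/C=[CH:8]/[NH2:9]`, is an enamine: C8 carries H8 and the amino nitrogen N9, N9 carries H9 and one further hydrogen, and C8 is double-bonded to a carbon bearing a methyl group. H8 leaves C8 and forms C2-H8; H9 leaves N9 and forms C6-H9. In the same step C6-C2 drops to a single bond and N9-C8 rises to a double bond. At the saddle point the reacting atoms C2, C6, H9, N9, C8 and H8 form a ring of six atoms. Of the two products, one is an imine in which C2 bears the former H8 and a methyl group built from C6; the other has C8 between two double bonds, one to N9 and one to the carbon bearing the methyl group, and N9 bears one hydrogen. Barriers from the separated molecules, in electronic energy, in the gas phase, on geometries optimised at B3LYP-D3(BJ)/def2-SVP. The barrier of this step: 52.8 kcal/mol at B3LYP/def2-SVP; 48.2 kcal/mol at B3LYP-D3(BJ)/def2-SVP; the move, -4.6 kcal/mol. That move has a median of -5.6 kcal/mol in its class (62 steps computed alike) and runs from -6.9 kcal/mol to -4.6 kcal/mol in eight of ten: this step lies at the upper edge of that span. The rule to carry over to a next step of this class computed alike: barrier at B3LYP/def2-SVP plus the class's median gives the barrier at B3LYP-D3(BJ)/def2-SVP, within 1.3 kcal/mol for eight of ten or more of the steps counted. Left as it stands, this step's 52.8 kcal/mol at B3LYP/def2-SVP lies 4.6 kcal/mol from its barrier at B3LYP-D3(BJ)/def2-SVP; with the median added the sum reads 47.2 kcal/mol and misses by 1.0 kcal/mol: within the allowance. The 62 steps counted include this step.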